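Bonds to account for in `O[C@@H]1C[O:3][CH2:8]C1>>[H][H].O[C@@H]1C[O+:3]=[C-:8]C1`: H8a-H8b has to be made, C8-H8a and C8-H8b have to be broken, and C8-O3 rises to a double bond. Steps of two public data sets, computed anew, with the same pattern of forming, breaking and order-changing bonds between the same elements make up its class.

The reactant is an alcohol built on a tetrahydrofuran ring: a saturated five-membered ring of four carbons and one oxygen, O3, with a hydroxyl group on one of the carbons. Going round the ring from O3: C8, a methylene carbon, then a second methylene, then the carbon with the hydroxyl group, then a third methylene, then back to O3. At the start C8 has four single bonds, to O3, H8a, H8b and the neighbouring ring methylene. The carbon with the hydroxyl group lies two bonds from C8 and two bonds from O3. It is a stereocentre, and it is drawn with the same configuration on both sides of the reaction.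

Both departing hydrogens sit on one carbon, C8. The hydroxyl group keeps its hydrogen, and the other ring carbons keep theirs. Two bonds break, and one bond forms between the two departing hydrogens. At the saddle point, C8, H8a and H8b form a three-membered ring, and C8-O3 lies outside that ring.

One product is molecular hydrogen, H8a-H8b. In the other, the ring is intact, and C8 now bears no hydrogen: it has a double bond to O3 and a single bond to the ring methylene. C8 carries a formal negative charge and O3 a formal positive charge, and the molecule as drawn is neutral overall.

Both barriers are electronic energies in the gas phase, counted from the minimum at the reactant end of the path, on geometries from B3LYP-D3(BJ)/def2-SVP. 93.1 kcal/mol at M06-2X/def2-TZVP, 90.2 kcal/mol at ωB97M-V/def2-TZVP: this step's barrier moves by -2.9 kcal/mol between the two. Over 75 steps of the class, computed alike, that change has a median of -2.8 kcal/mol; its middle eight tenths run from -3.0 kcal/mol to -2.5 kcal/mol: this step lies inside that span. The barrier at M06-2X/def2-TZVP with the class's median added came within 0.3 kcal/mol of the barrier at ωB97M-V/def2-TZVP in eight of ten or more of these steps: allow for as much on a next step of the class. For this step too the sum came within the allowance: 90.3 kcal/mol, 0.1 kcal/mol from its barrier at ωB97M-V/def2-TZVP; taken as it is, the barrier at M06-2X/def2-TZVP misses that at ωB97M-V/def2-TZVP by 2.9 kcal/mol; this step is one of the 75 steps counted.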